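`C[N-:8][N+:6]#[C:1]C(F)(F)F.COB(OC)[C:3]#[CH:7]`

Student: How high is the barrier of this cycloaddition, and how does the number depend on the level at which it is evaluated?

Start with the bonds. Two new bonds form in this step: C1-C3 forms, and N8-C7 forms. C1 is the carbon of `C[N-:8][N+:6]#[C:1]C(F)(F)F` that carries the trifluoromethyl group, and N8 is the nitrogen at the other end of the same three-atom unit, the one that holds the methyl group and the formal negative charge. Between them stands N6, drawn with a formal positive charge. The other molecule is `COB(OC)[C:3]#[CH:7]`. Its C3 bears the boron with the two methoxy groups, and its C7 bears a hydrogen. Inside the two molecules, C1-N6 is drawn as a triple bond on the left of the equation and C3-C7 likewise; in `COB(OC)[c:3]1[c:1](C(F)(F)F)[n:6][n:8](C)[cH:7]1` both belong to a five-membered ring. At the saddle point the reacting atoms C1, N6, N8, C7 and C3 form a ring of five atoms.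

The saddle point and the minima on both sides of it were optimised at B3LYP-D3(BJ)/def2-SVP in the gas phase. Every other level named below is a single point on those geometries. What stays open from the drawing alone? How high is the climb from the complex of the two molecules to the saddle point? How large is the energy set free on ring closure? And what does each of the other levels make of both?

A convention is needed before any energy: what follows is electronic energy at B3LYP-D3(BJ)/def2-SVP in the gas phase wherever nothing else is named, with each barrier counted from the complex of the two partners. At the geometry's own level the step has a barrier in electronic energy above the complex of the two partners at B3LYP-D3(BJ)/def2-SVP in the gas phase that comes to 9.7 kcal/mol. For the whole step the same calculation yields a reaction energy of -104.1 kcal/mol in electronic energy between the minima at the two ends of the path at B3LYP-D3(BJ)/def2-SVP in the gas phase.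

Now take the other levels by name, one at a time. The single points give a barrier in electronic energy above the complex of the two partners at M06-2X/6-31G(d)//B3LYP-D3(BJ)/def2-SVP in the gas phase that comes to 11.4 kcal/mol. As for the shift, going from B3LYP-D3(BJ)/def2-SVP to M06-2X/6-31G(d)//B3LYP-D3(BJ)/def2-SVP, in electronic energy in the gas phase, raises the barrier, counted from the complex of the two partners, by 1.7 kcal/mol. Alongside it stands a reaction energy of -111.6 kcal/mol in electronic energy between the minima at the two ends of the path at M06-2X/6-31G(d)//B3LYP-D3(BJ)/def2-SVP in the gas phase.

Next come two levels that share one functional and differ in basis set. With the basis set of the geometry, the step shows a barrier in electronic energy above the complex of the two partners at PBE0-D3(BJ)/def2-SVP//B3LYP-D3(BJ)/def2-SVP in the gas phase that comes to 8.6 kcal/mol. Here going from B3LYP-D3(BJ)/def2-SVP to PBE0-D3(BJ)/def2-SVP//B3LYP-D3(BJ)/def2-SVP, in electronic energy in the gas phase, lowers the barrier, counted from the complex of the two partners, by 1.1 kcal/mol. The energy of the step is a reaction energy of -116.3 kcal/mol in electronic energy between the minima at the two ends of the path at PBE0-D3(BJ)/def2-SVP//B3LYP-D3(BJ)/def2-SVP in the gas phase.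

With the other basis set, the result is a barrier in electronic energy above the complex of the two partners at PBE0-D3(BJ)/def2-TZVP//B3LYP-D3(BJ)/def2-SVP in the gas phase that comes to 9.2 kcal/mol. The step then has a reaction energy of -110.4 kcal/mol in electronic energy between the minima at the two ends of the path at PBE0-D3(BJ)/def2-TZVP//B3LYP-D3(BJ)/def2-SVP in the gas phase. Against the geometry's own level, going from B3LYP-D3(BJ)/def2-SVP to PBE0-D3(BJ)/def2-TZVP//B3LYP-D3(BJ)/def2-SVP, in electronic energy in the gas phase, moves the barrier, counted from the complex of the two partners, by 0.5 kcal/mol, which counts as about the same. Outside that comparison, ωB97M-V/def2-TZVP, which benchmarks usually find more accurate, gives this step a reaction energy of -108.0 kcal/mol on the same geometries.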